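`C[Si](C)(C)O[CH2:8][C:4][O:1]C`

Notes to self on this step: H8-C4 has to be made and H8-C8 has to be broken in `C[Si](C)(C)O[CH2:8][C:4][O:1]C>>C[Si](C)(C)O/[CH:8]=[CH:4]\[O:1]C`. As drawn, from left to right, this step is a 1,2-shift of hydrogen in a singlet carbene.

Reactant first, as drawn. It is one neutral open chain with no ring anywhere and no formal charge. The carbene centre is C4, and it has two neighbours: the methoxy oxygen O1 and the carbon C8. C4 carries no hydrogen in the reactant. O1 bears a methyl group as its other substituent. C8 is a saturated carbon with four substituents: C4, the oxygen of a trimethylsilyloxy group, the named hydrogen H8 and another hydrogen with no label. The oxygen on C8 links it to a silicon atom that bears three methyl groups. Each of the two reacting carbons therefore has one oxygen on it, and the two carbons are directly bonded.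

The atom that changes partners is H8, which leaves C8 and ends up on C4. The unnamed hydrogen and the trimethylsilyloxy group stay on C8, and the methoxy group stays on C4. The atoms are the same on both sides, so this is one molecule turning into an isomer.

The product is `C[O:1]/[CH:4]=[CH:8]\O[Si](C)(C)C`. Its new features are the H8-C4 bond and C8-C4, which rises to a double bond. C4 now bears O1, the former H8 and C8, and the two oxygens are drawn cis across the double bond.

Electronic energies in the gas phase, barriers from the reactant at its lowest located minimum; both levels on geometries from B3LYP-D3(BJ)/def2-SVP. This step's barrier is 14.5 kcal/mol at B3LYP-D3(BJ)/def2-SVP and 15.8 kcal/mol at B3LYP-D3(BJ)/def2-TZVP: it moves by +1.3 kcal/mol. Over 117 steps of the class, computed alike, that change has a median of +1.0 kcal/mol; its middle eight tenths run from +0.3 kcal/mol to +1.8 kcal/mol: this step lies inside that span. What to allow for on a next step of this class computed alike: 0.8 kcal/mol around the barrier at B3LYP-D3(BJ)/def2-SVP with the class's median added, as in eight of ten or more of these steps. For this step the sum is 15.5 kcal/mol and the barrier at B3LYP-D3(BJ)/def2-TZVP 15.8 kcal/mol: 0.3 kcal/mol apart, within the allowance; taken as it is, the barrier at B3LYP-D3(BJ)/def2-SVP misses that at B3LYP-D3(BJ)/def2-TZVP by 1.3 kcal/mol; this step is itself among the 117 steps counted.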